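`Nc1n[o:8][cH:3][cH:1]1`

Student: A paper quotes one barrier for this hydrogen shift, so how far does that number move when the level of theory changes?

Tutor: Begin with the bonds. C1-H1 breaks and C3-H1 forms, which means that H1 leaves one ring carbon and lands on its neighbour. The whole step is `Nc1n[o:8][cH:3][cH:1]1>>NC1=[C+:1][CH2:3][O:8][N-]1`. In the reactant `Nc1[cH:1][cH:3][o:8]n1` the carbon C1 carries H1, and next to it stands C3, which has a hydrogen of its own and is bonded to the ring oxygen O8. In the product `NC1=[C+:1][CH2:3][O:8][N-]1` the carbon C3 holds two hydrogens, C1 holds none and is drawn with a positive formal charge, and the ring nitrogen is drawn with a negative one. The bond C3-C1, drawn as part of the ring's unsaturated system in the reactant, drops to a single bond in the product. At the saddle point the reacting atoms C1, H1 and C3 form a ring of three atoms.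

Now the way the numbers were obtained. The saddle point and the minima on both sides of it were optimised once; each further level is a single point on those geometries. A convention is needed at this point: the level is B3LYP-D3(BJ)/def2-SVP in the gas phase and the energies are given in electronic energy, unless something else is named; a barrier is counted from the minimum at the reactant end of the path.

How high is the climb from the reactant minimum to the three-membered saddle point, and what does each level say about it? The calculation gives a set of four values: on the geometries optimised at B3LYP-D3(BJ)/def2-SVP, the saddle point's and those of the minima on both sides, the barrier in electronic energy above the minimum at the reactant end of the path in the gas phase comes to 76.9 kcal/mol at B3LYP/def2-SVP, 77.6 kcal/mol at M06-2X/def2-TZVP, 74.8 kcal/mol at ωB97M-V/def2-TZVP and 77.0 kcal/mol at B3LYP-D3(BJ)/def2-SVP.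

What lies at the other end of the path, where the charges are drawn apart? For the geometry's own level the calculation gives a reaction energy of 73.5 kcal/mol in electronic energy between the minima at the two ends of the path at B3LYP-D3(BJ)/def2-SVP in the gas phase. The same functional taken alone gives a reaction energy of 73.4 kcal/mol in electronic energy between the minima at the two ends of the path at B3LYP/def2-SVP//B3LYP-D3(BJ)/def2-SVP in the gas phase. Next in the row of levels the calculation gives a reaction energy of 76.6 kcal/mol in electronic energy between the minima at the two ends of the path at M06-2X/def2-TZVP//B3LYP-D3(BJ)/def2-SVP in the gas phase. The remaining level gives a reaction energy of 73.3 kcal/mol in electronic energy between the minima at the two ends of the path at ωB97M-V/def2-TZVP//B3LYP-D3(BJ)/def2-SVP in the gas phase.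

Now your actual question, the shifts of the barrier against the geometry's own level. What does the dispersion term do? According to the calculation, at B3LYP-D3(BJ)/def2-SVP, in electronic energy, the D3(BJ) dispersion term moves the barrier, counted from the minimum at the reactant end of the path, by 0.1 kcal/mol, which counts as about the same. For the change of functional and basis set, the calculation finds that going from B3LYP-D3(BJ)/def2-SVP to M06-2X/def2-TZVP//B3LYP-D3(BJ)/def2-SVP, in electronic energy in the gas phase, moves the barrier, counted from the minimum at the reactant end of the path, by 0.6 kcal/mol, which counts as about the same. For the remaining level it finds that going from B3LYP-D3(BJ)/def2-SVP to ωB97M-V/def2-TZVP//B3LYP-D3(BJ)/def2-SVP, in electronic energy in the gas phase, lowers the barrier, counted from the minimum at the reactant end of the path, by 2.2 kcal/mol.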